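`CC[N+:3]([CH-:6][CH:9]=[CH2:2])=[CH2:4]`

Drawn step, with an ethyl group on N3 right next to the reacting carbon C4, and a vinyl group on C6 that ends in the other reacting carbon, C2: `CC[N+:3]([CH-:6][CH:9]=[CH2:2])=[CH2:4]>>CC[N:3]1[CH:6]=[CH:9][CH2:2][CH2:4]1`. The step drawn here, read from left to right, is a 1,5-electrocyclisation of a C-vinyl azomethine ylide. On the left, `[CH2:2]=[CH:9][CH-:6][N+:3](=[CH2:4])CC` is an open chain. N3 bears the formal plus charge and holds C4, a methylene end, by a double bond. C6 bears the formal minus charge and one hydrogen, and is joined to N3 by a single bond. C2 is the methylene end of the vinyl group, double-bonded to C9. On the right, `CC[N:3]1[CH:6]=[CH:9][CH2:2][CH2:4]1` is a neutral five-membered ring with nitrogen as its one heteroatom. C4-C2 forms, and no link between two atoms is gone outright. N3-C4 drops to a single bond, C9-C2 drops to a single bond, and C6-C9 rises to a double bond. Both levels are run on one set of geometries, from B3LYP-D3(BJ)/def2-SVP; by reaction energy is meant the difference between the reactant and the product, each at its lowest located minimum; all energies are electronic energies in the gas phase. From B3LYP-D3(BJ)/def2-SVP to ωB97M-V/def2-TZVP this step's reaction energy goes from -35.8 kcal/mol to -43.1 kcal/mol: a shift of -7.3 kcal/mol. Among the 124 steps counted for this class, the shift has a median of -6.4 kcal/mol, eight of ten from -8.1 kcal/mol to -3.9 kcal/mol; this step, one of those counted, lies inside that span. For a further step of this class, take 6.4 kcal/mol off the value at B3LYP-D3(BJ)/def2-SVP, and the result estimates that step's reaction energy at ωB97M-V/def2-TZVP, usually to within 2.5 kcal/mol (how far that span reaches from its median); what the margin covers is the shift's spread among the counted steps, not the error of either level. Worked on this step, -35.8 kcal/mol less 6.4 kcal/mol makes -42.2 kcal/mol, where ωB97M-V/def2-TZVP gives -43.1 kcal/mol, a gap of 0.9 kcal/mol, inside the margin.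

How often such an estimate holds was counted on some computed cases of the class; for further cases it may hold less often.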